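What barrier does this silyl step carry, and what margin belongs on a further reaction of its class? In the reaction as drawn, `C[Si:7](C)(C)[O:1]/[CH:9]=[CH:2]\[C:8](CC#N)=[O:6]>>C[Si:7](C)(C)[O:6]/[C:8](CC#N)=[CH:2]\[CH:9]=[O:1]`, three methyl groups sit on Si7, whose fourth bond runs to O1; O1 sits on C9, which bears one hydrogen, and next to C9 stands C2, also with one hydrogen; C8, next to C2, bears the carbonyl oxygen O6 and a methylene group that carries the cyano group. The step drawn here, read from left to right, is a 1,5-shift of a silyl group between the two oxygens of a silyl enol ether of a 1,3-dicarbonyl compound.

The reactant `C[Si:7](C)(C)[O:1]/[CH:9]=[CH:2]\[C:8](=[O:6])CC#N` is a ketone at C8 with a silyloxy group at the far end of its carbon-carbon double bond. The reacting atoms form an open chain that runs O1, C9, C2, C8, O6, with Si7 attached at the O1 end. O1 has two single bonds, one to Si7 and one to C9. O6 has one double bond, to C8, and no bond to silicon. C9 and C2 are joined by the double bond, and O1 and C8 stand cis across it.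

Six bonds change in this one step: one forms, one breaks and four change their order. At silicon, O6-Si7 forms and O1-Si7 breaks. At the oxygens, C9-O1 rises to a double bond and O6-C8 drops to a single bond. In the carbon chain, C8-C2 rises to a double bond and C2-C9 drops to a single bond. The methyl groups, the methylene group and the cyano group keep all their bonds.

The product `C[Si:7](C)(C)[O:6]/[C:8](=[CH:2]\[CH:9]=[O:1])CC#N` is an isomer of the reactant. It is an aldehyde at C9, and its new silyloxy group stands on C8, which also keeps the methylene group. O6 and C9 stand cis across the new double bond.

B3LYP-D3(BJ)/def2-SVP for energies, geometries and harmonic frequencies alike, an ideal gas at 298.15 K and 1 atm; in this class one molecule passes through the saddle point, and barriers count from the reactant at its lowest located minimum. From electronic to Gibbs free energy a barrier adds three changes: zero-point energy, thermal enthalpy, and entropy times minus the temperature. 14.2 kcal/mol in electronic energy, 14.9 kcal/mol in free energy: a correction of +0.7 kcal/mol. By itself the entropy term is +1.4 kcal/mol: on one molecule's way to the saddle point, translation and nearly all rotation stay as they were. 106 reactions of the class are counted: their median correction is +1.2 kcal/mol, and four of five run from +0.4 kcal/mol to +2.2 kcal/mol; here it lies inside that range. Adding 1.2 kcal/mol to the electronic barrier of each of these reactions gave the one in free energy to within 1.0 kcal/mol in at least four cases in five: the margin to keep. Here: 15.4 kcal/mol by the sum, 14.9 kcal/mol by the calculation: 0.5 kcal/mol apart, inside the margin.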